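First reaction, as drawn: `C/[C:6](C(N)=O)=[CH:7]/[NH2:8]>>C[CH:6](C(N)=O)[C-:7]=[NH2+:8]`. Second reaction, as drawn: `C[NH:1][C@H:10](C#N)[CH2:5]O>>C[NH+:1]([CH2:5]O)[CH-:10]C#N`.

Start with the first reaction and read its left side atom by atom. One molecule goes in, an open chain with a carbon-carbon double bond between C6 and C7. C6 carries a methyl group and a primary amide group, whose carbon bears a doubly bonded oxygen and a nitrogen with two hydrogens. C7 carries the amino nitrogen N8 and one hydrogen, H7. N8 has two hydrogens of its own. No ring is drawn on either side.

Now the changes. H7 moves from C7 to the neighbouring C6: C7-H7 breaks and C6-H7 forms. Two further bonds change order, and here the drawn structures show both changes: N8-C7 rises to a double bond, and C6-C7 drops to a single bond. On the right side C6 has four single bonds, to the methyl carbon, the amide carbon, C7 and the former H7. C7 has lost its hydrogen and bears a formal minus charge. N8 keeps its two hydrogens, is doubly bonded to C7 and bears a formal plus charge. What is there at the end that was absent at the start? A saturated carbon at C6, a carbon-nitrogen double bond, and a pair of opposite formal charges on neighbouring atoms of a molecule that is neutral overall. The methyl group and the amide group come through as drawn. At the saddle point three of the four named atoms form a ring, and a bond that changes lies outside it.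

All barriers here stand at ωB97M-V/def2-TZVP on geometries from B3LYP-D3(BJ)/def2-SVP in the gas phase; each barrier is counted from the minimum at the reactant end of the path. Temperature 298.15 K; zero-point and thermal terms from a frequency calculation at B3LYP-D3(BJ)/def2-SVP. For the first reaction, in kcal/mol: 98.1 in electronic energy, 93.7 with zero-point energy, 94.0 as an enthalpy, 93.4 as a free energy (harmonic, 1 atm), 93.5 as a free energy (low modes after Grimme, 1 M).

Now the second reaction, again with one molecule on the left. N1 is an amine nitrogen bearing a methyl group, one hydrogen and a bond to C10. C10 is the stereocentre of the drawing: it carries N1, a cyano group, one hydrogen and C5. C5 is the methylene carbon of a hydroxymethyl group, with an oxygen that bears one hydrogen. Every bond at the three named atoms is single on the left. The group that moves is the whole hydroxymethyl group: C10-C5 breaks and N1-C5 forms. One bond breaks and one bond forms, and C5 is at the end of both. N1 and C10 remain joined, so C5 passes from one end of that link to the other. Every hydrogen keeps its atom: the one on N1, the one on C10, the two on C5 and the one on the oxygen. On the right side N1 has four bonds, to the methyl carbon, its hydrogen, C5 and C10, and it bears a formal plus charge. C10 has three bonds, to the cyano carbon, its hydrogen and N1, and it bears a formal minus charge. The stereo mark at C10 is gone from the drawing. New at the end are a nitrogen that carries the hydroxymethyl group and, again, a pair of opposite formal charges on neighbouring atoms of a neutral molecule. The cyano group comes through as drawn.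

From electronic energy to free energy, the second reaction's barrier in kcal/mol reads 94.9 (electronic energy), 92.0 (zero-point energy added), 92.2 (enthalpy), 91.5 (free energy, harmonic, 1 atm), 91.8 (free energy, low modes after Grimme, 1 M).

Back to the two drawings for what they share. Each has one molecule on the left and one molecule on the right. A move of the standard state from 1 atm to 1 M changes neither free-energy barrier: one species goes in and one saddle point comes out in each reaction. Apart from the standard state, the last step moves the first reaction's barrier by about 0.0 and the second's by about +0.2 kcal/mol: the low modes' treatment after Grimme.

Both molecules on the left have seven heavy atoms and eight bonds to hydrogen, counted off the drawings. In both reactions an atom or group travels between two atoms that are bonded to each other, and those two atoms stay bonded on the right side. Both end with a formal plus charge on a nitrogen and a formal minus charge on the carbon bonded to it. What travels in the first reaction is a lone hydrogen atom; what travels in the second reaction is a carbon with its oxygen and its hydrogens. The bond lost in the first reaction joins carbon to hydrogen, and the bond lost in the second reaction joins carbon to carbon. The new bond in the first reaction joins carbon to hydrogen, and the new bond in the second reaction joins carbon to nitrogen. The first molecule has a carbon-carbon double bond at the reacting atoms and an amide group beside it, while the second has single bonds at its reacting atoms and a cyano group and a hydroxyl group. Now the two drawings next to each other: one or more of the bonds that form or break in the first reaction end at a hydrogen atom, in the second reaction none does; both start from one molecule and end as one; the two are paired because their electronic barriers lie within 5.0 kcal/mol, their heavy atoms within three, they share no molecule and are not of one class.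

The first reaction's barrier is the higher in both: by 3.2 kcal/mol in electronic energy and by 1.7 kcal/mol in free energy (low modes after Grimme, 1 M), a gap narrower by 1.5 kcal/mol. Zero-point energy changes the first reaction's barrier less the second's by -1.5, the step to enthalpy by +0.1, the step to free energy by +0.1 and the last step by -0.2 kcal/mol: -1.5 kcal/mol in all, from +3.2 kcal/mol in electronic energy to +1.7 kcal/mol in free energy (low modes after Grimme, 1 M); a plus raises the first reaction's barrier against the second's. No other step moves the gap as far as zero-point energy does; that step leads in 74 of every 100 pairs of this kind (a hydrogen at the changing bonds in one reaction alone; both from one molecule to one) drawn as this one is, computed alike, in which one step leads at all. Zero-point energy shifts the first reaction's barrier by -4.4 and the second reaction's by -2.9 kcal/mol; 1.5 kcal/mol lies between the two steps, and the lower one is the first reaction's.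

C7-H7 breaks at the doubly bonded carbon that also carries N8, with C6 as its partner across the double bond. The first reaction has eight modes above 2,500 cm-1 in the reactant and seven at the saddle point; the second has eight and eight; in both the first count equals the number of bonds to hydrogen atoms; C7-H7, the one bond to hydrogen that breaks in the first reaction, stands beside one such mode that is missing at its saddle point; the second reaction has no bond to hydrogen that breaks and keeps every such mode.

With the motions of both drawn molecules sorted into stretches of bonds to hydrogen and everything else, the modes above 2,500 cm-1 move the first reaction's barrier by -4.7 and the second's by +0.8 kcal/mol: the first reaction's part is the lower by 5.5 kcal/mol; all other modes together move the first's by +0.3 and the second's by -3.7 kcal/mol.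

In our pair a hydrogen atom shifts in the first reaction and a hydroxymethyl group in the second, and the zero-point step is the lower where a hydrogen is among the atoms whose bonds form or break, as in 79 of 100 pairs of this kind; here every pair of the kind is counted, whichever step leads, and only the two zero-point steps are compared. In the first reaction one stretch of a bond to hydrogen, a mode above 2,500 cm-1, is there in the reactant and not at the saddle point: that of the bond that breaks; its zero-point energy comes off the barrier; all other modes together take back 4.0 kcal/mol of the 5.5 kcal/mol that the modes above 2,500 cm-1 put between the two zero-point steps.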